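In `COC(=O)[CH:9]=[N+:3]=[N-:6].C/[N:7]=[CH:8]/CC(F)(F)F>>COC(=O)[C@H:9]1[N:3]=[N:6][N:7](C)[C@H:8]1CC(F)(F)F`, the diazo carbon C9 of `COC(=O)[CH:9]=[N+:3]=[N-:6]` carries one hydrogen and a methyl ester group, attached through its carbonyl carbon. Next to C9 stands N3, the central nitrogen of the diazo unit, with a formal positive charge, while the terminal nitrogen N6 has a formal negative charge. The imine `C/[N:7]=[CH:8]/CC(F)(F)F` bears a methyl group on N7, and its carbon C8 carries one hydrogen and a methylene group that leads to a trifluoromethyl group. As drawn, the methyl group and the methylene group lie on opposite sides of the C8-N7 double bond. The step drawn here, read from left to right, is a 1,3-dipolar cycloaddition of a diazo compound to an imine. The product `COC(=O)[C@H:9]1[N:3]=[N:6][N:7](C)[C@H:8]1CC(F)(F)F` is a single molecule with a five-membered ring made of C9, N3, N6, N7 and C8. Two bonds are new on this side: C9-C8 joins the diazo carbon to the imine carbon, and N6-N7 joins the terminal nitrogen of the diazo unit to the imine nitrogen. No bond is gone outright: C9-N3 drops to a single bond, and C8-N7 drops to a single bond. The ring has its one double bond between N3 and N6, and the product carries no formal charges. N7 has three single bonds, to N6, to C8 and to its methyl group. C9 and C8 are both stereocentres in the product as drawn, and neither is one in the reactants. The geometries come from B3LYP-D3(BJ)/def2-SVP and stay the same at both levels; each reaction energy is taken between the separate, relaxed molecules of the two sides; the energies are electronic, in the gas phase. For this step the calculation gives a reaction energy of -11.5 kcal/mol at B3LYP/def2-SVP and of -20.0 kcal/mol at B3LYP-D3(BJ)/def2-SVP, a shift of -8.5 kcal/mol. Among the 68 steps counted for this class, the median shift is -7.8 kcal/mol, with eight of ten between -9.2 kcal/mol and -6.0 kcal/mol; among those counted, this step lies inside that span. Given a further step of the class, take 7.8 kcal/mol off the value at B3LYP/def2-SVP, and the result estimates its reaction energy at B3LYP-D3(BJ)/def2-SVP, with a margin of 1.8 kcal/mol, that span's farthest reach from its median; such a margin covers the move from one level to the other and says nothing of the error left at the second. For this step the rule yields -11.5 kcal/mol less 7.8 kcal/mol, that is -19.3 kcal/mol; the calculation at B3LYP-D3(BJ)/def2-SVP has -20.0 kcal/mol, a gap of 0.7 kcal/mol, inside the margin.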